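Which bonds have to be made and broken, by atom label, can be read off the step as drawn: `C#[C:9][CH2:2][OH:7].[H]/[N:3]=[CH:1]/C=C>>[O:7]=[CH2:2].C#[C:9][CH:1](C=C)[NH2:3]`. The steps of its class are taken from two public data sets and computed anew: those in which the same pattern of bonds between the same elements forms, breaks and changes in order.

On the left stands propargyl alcohol, `C#[C:9][CH2:2][OH:7]`, a chain of three carbons with a terminal alkyne at one end. The inner alkyne carbon C9 is joined to the methylene carbon C2, and C2 carries the hydroxyl oxygen O7, which bears the hydrogen H7. Beside it stands `[H]/[N:3]=[CH:1]/C=C`, the imine of acrolein. Its carbon C1 bears one hydrogen and a vinyl group and is double-bonded to N3, and N3 bears one hydrogen of its own. Neither molecule carries a formal charge, and neither contains a ring.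

Two bonds must form: C9-C1, a new carbon-carbon bond, and H7-N3, a new bond from nitrogen to the hydroxyl hydrogen. Two bonds must break: C2-C9, which ties the alkyne to the methylene carbon, and O7-H7, the hydroxyl bond. C2-O7 rises to a double bond, and C1-N3 drops to a single bond. The triple bond of the alkyne and the double bond of the vinyl group stand unchanged on both sides of the drawing. At the saddle point the reacting atoms form a ring of six atoms: C9, C2, O7, H7, N3 and C1.

Two molecules come out. C2 and O7 leave as formaldehyde, `[CH2:2]=[O:7]`, with C2 keeping its two hydrogens. The other product is `C#[C:9][CH:1]([NH2:3])C=C`, in which C1 now bears the ethynyl group, the vinyl group, one hydrogen and an amino group, and N3 carries the former H7 as its second hydrogen.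

Geometries from B3LYP-D3(BJ)/def2-SVP; on them electronic energies in the gas phase, barriers from the separated molecules. +0.7 kcal/mol: by so much this step's barrier moves from M06-2X/def2-TZVP, 44.4 kcal/mol, to ωB97M-V/def2-TZVP, 45.1 kcal/mol. The 130 steps of its class computed alike show +0.6 kcal/mol in the median for that change, eight of ten between -0.6 kcal/mol and +1.4 kcal/mol: this step lies inside that span. For a next step of this class computed alike: add the class's median to the barrier at M06-2X/def2-TZVP and allow for 1.2 kcal/mol: in eight of ten or more of these steps the sum lay that near the barrier at ωB97M-V/def2-TZVP. On this step itself 44.4 kcal/mol with the median added gives 45.0 kcal/mol, 0.1 kcal/mol from the 45.1 kcal/mol at ωB97M-V/def2-TZVP: within that allowance; taken as it is, the barrier at M06-2X/def2-TZVP misses that at ωB97M-V/def2-TZVP by 0.7 kcal/mol; this step is one of the 130 steps counted.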